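I start from the drawing, `[CH:6]#[N+:2][NH-:7].CCOC(=O)[CH:9]=[C:3](C)C>>CCOC(=O)[C@@H:9]1[CH:6]=[N:2][NH:7][C:3]1(C)C`, and from the groups on the reacting atoms. In the first reactant, C6 carries one hydrogen and a triple bond to N2. N2 carries a positive formal charge. N7 carries a negative formal charge and one hydrogen. So C6, N2 and N7 form a chain with N2 in the middle. In the second reactant, C9 carries the ester group and one hydrogen. C3 carries two methyl groups. C9 and C3 are joined by a double bond. As drawn, from left to right, this step is a 1,3-dipolar cycloaddition of a nitrile imine to an alkene.

Now I read off what must change. C6-C9 forms. N7-C3 forms. C9-C3 drops to a single bond. C6-N2 is drawn triple on the left and double on the right. In the product as drawn, C9, C6, N2, N7 and C3 make a ring of five atoms, and the formal charges on N2 and N7 are gone. The ester group stays on C9. Both methyl groups stay on C3. N7 keeps its hydrogen.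

I fix my terms here. Energies are given in electronic energy at B3LYP-D3(BJ)/def2-SVP in the gas phase and a barrier is counted from the complex of the two partners, unless something else is named. Also, bond orders are Wiberg bond orders in the IAO basis and charges are IAO charges.

What is open is where the transition state lies on the path, how high it stands, and how far the two new bonds have come there. I take the path in order, from the reactant end. My eye goes to C6-C9 and N7-C3. At 4% of the stretch of the path in which the bonds change, the electronic energy at B3LYP-D3(BJ)/def2-SVP in the gas phase is 8.7 kcal/mol above the complex of the two partners, with C6-C9 at 2.70 Å (bond order 0.05), N7-C3 at 2.62 Å (0.07).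

Now the top of the climb. Where does the transition state lie? The transition state is reached at 33% of the stretch of the path in which the bonds change. What do C6-C9 and N7-C3 look like there? At 33% of the stretch of the path in which the bonds change, the electronic energy at B3LYP-D3(BJ)/def2-SVP in the gas phase is 13.3 kcal/mol above the complex of the two partners, with C6-C9 at 2.35 Å (bond order 0.23), N7-C3 at 2.31 Å (0.25). How high is the climb? The calculation gives a 13.3 kcal/mol barrier at B3LYP-D3(BJ)/def2-SVP in the gas phase, in electronic energy, above the complex of the two partners. Beside it stands a 13.6 kcal/mol barrier at ωB97M-V/def2-TZVP//B3LYP-D3(BJ)/def2-SVP in the gas phase, in electronic energy, above the complex of the two partners.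

I note the shape of that structure. At the transition state, the reacting atoms form a ring of five atoms. It is s-cis: the carbonyl group on C9 has its oxygen on the same side of its bond to C9 as the double bond C9-C3.

Is this transition state early or late? Early or late is judged here by the bond orders: on average the two forming bonds have come 25% of their way at the transition state (early under 40%, late over 60%), which makes it early; the place on the way, in per cent of the stretch, is a second measure. Along the path the bonds change in one stage.

Then I look at C6-C9 and N7-C3 once more. At 100% of the stretch of the path in which the bonds change, the electronic energy at B3LYP-D3(BJ)/def2-SVP in the gas phase is 40.8 kcal/mol below the complex of the two partners, with C6-C9 at 1.57 Å (bond order 0.95), N7-C3 at 1.60 Å (0.90). The path goes on beyond the point at 100% of that stretch: the energy there is still 8.7 kcal/mol above the minimum at the product end of the path. The step has a reaction energy of -49.5 kcal/mol at B3LYP-D3(BJ)/def2-SVP in the gas phase, in electronic energy, between the minima at the two ends of the path. With the geometries unchanged, a better level, ωB97M-V/def2-TZVP, gives this step a reaction energy of -59.0 kcal/mol.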